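`C[c:4]1[c:5](N)[cH:9][nH][c:8]1C`

Bonds to make and break, by the labels C4, C5, C8 and C9: `C[c:4]1[c:5](N)[cH:9][nH][c:8]1C>>C[C:4]1=[C:5](N)[CH:9]2N[C:8]12C`. The class of this step gathers steps that start from one molecule, drawn from two public data sets and recomputed at one level, in each of which, as here, a carbon-carbon bond forms, an aromatic carbon-carbon bond becomes a double bond, two aromatic carbon-carbon bonds become single bonds and two aromatic carbon-nitrogen bonds become single bonds. Membership goes by the changing bonds and by which of them share an atom, not by what else the molecule bears; the largest member has 9 non-hydrogen atoms. The reactant is a pyrrole, a five-membered ring of C4, C5, C9, C8 and one nitrogen, and that nitrogen carries a hydrogen. Going round the ring, the nitrogen is bonded to C8 and C9, C8 to C4, C4 to C5, and C5 to C9. C8 and C4 each carry a methyl group, C5 carries an amino group, and C9 carries a hydrogen. C8 and C9 are the two ring carbons bonded to nitrogen, with no bond between them in the reactant. C8-C9 forms, and it is the one new bond of the step; none of the ring bonds breaks. C5-C9 drops to a single bond, C8-C4 drops to a single bond, and C5-C4 rises to a double bond. The product is bicyclic: C8-C9 is shared by a three-membered ring, closed by the nitrogen, and a four-membered ring, closed by C4 and C5. C8 is now a ring-fusion carbon carrying its methyl group, and C9 is a ring-fusion carbon carrying its hydrogen. C4, with its methyl group, and C5, with its amino group, are the two ends of the double bond. Both barriers count from the minimum at the reactant end of the path, at B3LYP-D3(BJ)/def2-SVP, with geometries and harmonic frequencies of that level, as an ideal gas at 298.15 K and 1 atm; in this class one molecule passes through the saddle point. From electronic to Gibbs free energy a barrier adds three changes: zero-point energy, thermal enthalpy, and entropy times minus the temperature. This step's barrier goes from 96.6 kcal/mol in electronic energy to 93.8 kcal/mol in free energy: by -2.8 kcal/mol. -0.1 kcal/mol is the entropy term by itself: translation and nearly all rotation of the single molecule carry through to the saddle point unchanged. 58 of this class's steps give a median correction of -1.8 kcal/mol; their middle four fifths span -2.8 kcal/mol to -0.9 kcal/mol; the step told here lies at the lower end of that range. A margin of 1.0 kcal/mol around the electronic barrier less 1.8 kcal/mol took in at least four in five of these steps: keep it for a further step. Tried on this step: 96.6 kcal/mol with 1.8 kcal/mol taken off comes to 94.8 kcal/mol; the calculation gives 93.8 kcal/mol: 1.0 kcal/mol off, inside the margin.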